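Faced with `C[C@H]1C[C@H:4]1[CH:8]=O>>C[C@H]1C[C:4]1=[C:8]=O.[H][H]`, the forecaster thought of cost.

Read the drawing from left to right. C4 is a carbon of a three-membered ring, and a methyl group stands on another ring carbon. C4 bears H4 and the aldehyde carbon C8, and C8 bears H8 and its oxygen. In the product, H4-H8 forms as a new bond, C4-H4 and C8-H8 break, and C4-C8 rises to a double bond. Oxygen keeps its double bond to C8, and the methyl group and the ring's methylene stay as drawn. The reacting atoms C4, C8, H8 and H4 form a ring of four atoms at the transition state.

The forecaster reasoned that this kind of four-centre hydrogen loss should be costly because the two hydrogens would have to meet at an acute angle with poor overlap. It thought the carbonyl pi system would need reorganising as well. The forecaster judged the small ring a further penalty, since its pinched angles would have to tolerate a trigonal carbon at C4. The forecaster concluded that the step would be strongly uphill, and that such a step would push the saddle point toward the product side. A late transition state was therefore expected. By that point H4-H8 should be only slightly longer than in the free molecule. C4-H4 should be stretched substantially. The barrier was expected to combine the four-centre cost with the ring penalty.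

That is all that can be drawn from the structures, so on to the computed geometry. On the ring side, the calculation has C4-H4 measuring 1.09 Å at the reactant end of the path and C4-H4 measuring 1.60 Å at the transition state. The forecast of 1.52 Å for C4-H4 came out 0.08 Å too short, which counts as a hit.

Now the new bond between the two hydrogens. The path offers H4-H8 measuring 0.76 Å at the product end of the path and H4-H8 measuring 1.02 Å at the transition state. The forecast of 1.00 Å for H4-H8 came out 0.02 Å too short, which counts as a hit.

On the aldehyde side, the optimised structures have C8-H8 measuring 1.12 Å at the reactant end of the path and C8-H8 measuring 1.42 Å at the transition state. The saddle point carries a single imaginary frequency of 1639i cm-1. Looking at how the atoms move in that mode, H4-H8 makes up 49% of the stretching of the three forming and breaking bonds in the imaginary mode, while C4-H4 makes up 29% of the stretching of the three forming and breaking bonds in the imaginary mode and C8-H8 makes up 22% of the stretching of the three forming and breaking bonds in the imaginary mode.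

Distances are what a chemist pictures easily, but bonding comes next; charges are IAO charges and bond orders are Wiberg bond orders in the IAO basis. The optimised saddle point has an H4-H8 bond order of 0.34 at the transition state and a C4-C8 bond order of 1.36. For the two bonds to carbon that are breaking, the bond order of C8-H8 at the transition state, 0.44, is larger than that of C4-H4, 0.29.

How far has each bond come? H4-H8 has made 33% of its change in bond order at the transition state, C4-H4 has made 69% of its change in bond order, and C8-H8 has made 50% of its change in bond order. At the transition state, C4-H4 is further along than H4-H8. On average the three forming and breaking bonds stand at 51% of their change in bond order at the transition state, and the structure has a synchronicity of 0.82 at the transition state. The blind forecast that the transition state would be late does not hold: the saddle point is central. The path has a single stage.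

A word on the atoms themselves. H4 carries 0.15 e on H4 at the reactant end of the path and 0.18 e on H4 at the transition state. H8 carries 0.07 e on H8 at the reactant end of the path and 0.01 e on H8 at the transition state. On the carbons, C4 has -0.18 e on C4 at the reactant end of the path and -0.19 e on C4 at the transition state, and C8 has 0.26 e on C8 at the reactant end of the path and 0.29 e on C8 at the transition state.

That leaves the price of the step, which is what anyone planning around this reaction would ask about. Energies are given in electronic energy at B3LYP-D3(BJ)/def2-SVP in the gas phase, unless something else is named, and a barrier is counted from the minimum at the reactant end of the path. The whole step carries a reaction energy in electronic energy between the minima at the two ends of the path at B3LYP-D3(BJ)/def2-SVP in the gas phase that comes to 41.6 kcal/mol. The climb to the saddle point comes out as a barrier in electronic energy above the minimum at the reactant end of the path at B3LYP-D3(BJ)/def2-SVP in the gas phase that comes to 89.4 kcal/mol. The blind forecast of 86.0 kcal/mol for the barrier in electronic energy above the minimum at the reactant end of the path at B3LYP-D3(BJ)/def2-SVP in the gas phase came out 3.4 kcal/mol too low.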